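Frontier orbitals to start with, before anything else in this step gets looked at: partner A is `C[N-:8][N+:7]#[C:5]C(F)(F)F`, which bears C5, N7 and N8, and partner B is `[O:4]=[C:3]1CCCC1`, which bears C3 and O4. Partner A has the HOMO of partner A at -7.0 eV at B3LYP-D3(BJ)/def2-SVP and the LUMO of partner A at -1.5 eV at B3LYP-D3(BJ)/def2-SVP. Partner B has the HOMO of partner B at -6.6 eV at B3LYP-D3(BJ)/def2-SVP and the LUMO of partner B at -0.6 eV at B3LYP-D3(BJ)/def2-SVP. Of the two ways to pair an occupied orbital with an empty one, which has the narrower gap? The gap from the HOMO of partner B to the LUMO of partner A at B3LYP-D3(BJ)/def2-SVP, 5.1 eV, is smaller than the gap from the HOMO of partner A to the LUMO of partner B at B3LYP-D3(BJ)/def2-SVP, 6.5 eV.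

Now the drawing, atom by atom: `C[N-:8][N+:7]#[C:5]C(F)(F)F.C1CC[C:3](=[O:4])C1>>C[N:8]1[N:7]=[C:5](C(F)(F)F)[O:4][C:3]12CCCC2`. The step drawn here, read from left to right, is a 1,3-dipolar cycloaddition of a nitrile imine to a carbonyl group.

Two bonds form: C5-O4 and N8-C3. C5 carries the trifluoromethyl group and is triply bonded to N7, which has the formal positive charge. N8 carries the methyl group and the formal negative charge. C3 is the carbonyl carbon, set in a five-membered carbon ring between two methylene groups, and O4 is its oxygen. On the product side, O4-C3 drops to a single bond and C5-N7 is drawn as a double bond, while N8-N7 is drawn single on both sides. The new ring has five atoms, C3, O4, C5, N7 and N8, and C3 is shared with the carbon ring.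

That leaves the open questions. What does the path look like, how far has each new bond come at the saddle point, and how high is the climb? Along the path the bonds change in one stage.

The saddle point shows lengths of 1.90 Å for C5-O4 and 2.40 Å for N8-C3 at the transition state. For comparison, the product end has a C5-O4 distance of 1.36 Å at the product end of the path and an N8-C3 distance of 1.48 Å. To put the progress in terms of bonding: the bond orders are of Wiberg's kind, in the IAO basis and the charges are IAO charges, at B3LYP-D3(BJ)/def2-SVP. Here the bond order of C5-O4 at the transition state, 0.36, is larger than that of N8-C3, 0.18. C5-O4 has made 35% of its change in bond order at the transition state, and N8-C3 has made 18% of its change in bond order. On average the two forming bonds stand at 26% of their change in bond order. And the bonds already present in the partners? The saddle point has C5-N7 with a bond order of 1.83, O4-C3 with a bond order of 1.60 and N8-N7 with a bond order of 1.51. Where on the path does this put the saddle point? This is an early transition state.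

Which partner gives electrons at this point? Partner B has given up 0.11 e of charge at the transition state, and partner A has taken up 0.11 e of charge at the transition state.

Now the energies: unless something else is named, an energy here is an electronic energy at ωB97M-V/def2-TZVP on geometries from B3LYP-D3(BJ)/def2-SVP in the gas phase, and a barrier is counted from the complex of the two partners. The calculation gives a barrier in electronic energy above the complex of the two partners at ωB97M-V/def2-TZVP//B3LYP-D3(BJ)/def2-SVP in the gas phase that comes to 13.4 kcal/mol.

What does it cost to bend each partner into shape? Here the electronic distortion energy of partner A at B3LYP-D3(BJ)/def2-SVP in the gas phase, 20.9 kcal/mol, is larger than that of partner B, 3.4 kcal/mol. Against that stands an electronic interaction energy of -19.1 kcal/mol between the two distorted partners at the transition state at B3LYP-D3(BJ)/def2-SVP in the gas phase.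

And where does the step end? The path closes with a reaction energy in electronic energy between the minima at the two ends of the path at ωB97M-V/def2-TZVP//B3LYP-D3(BJ)/def2-SVP in the gas phase that comes to -49.7 kcal/mol.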